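`CCOC(=O)[C:8]1=[CH:7][C@@H:2](C)[O:3]1`

A: The ester group sits on C8, and C8 is also bonded to O3 and doubly bonded to C7. C7 carries one hydrogen. C2 carries a methyl group and one hydrogen, and O3 links C2 back to C8. The reactant holds a four-membered ring with one oxygen in it.

B: Show me the step as drawn.

A: It is `CCOC(=O)[C:8]1=[CH:7][C@@H:2](C)[O:3]1>>CCOC(=O)[C:8](/[CH:7]=[CH:2]/C)=[O:3]`.

B: Read the bonds off the drawing.

A: O3-C2 breaks, so the ring opens. C8-C7 drops to a single bond. C7-C2 rises to a double bond. O3-C8 rises to a double bond. The double bond between C7 and C2 is drawn trans. As drawn, from left to right, this step is a four-electron ring opening of a 2H-oxete.

B: The ethyl group of the ester stands outside these bonds as drawn, and so does the methyl group.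

A: Yes, and C7 keeps its hydrogen, as C2 keeps its methyl group and hydrogen. No atom moves from one carbon to another: the chain C8, C7, C2 stays in a row, and O3 goes from two single bonds in the ring to one double bond to C8. C2 is drawn as a stereocentre in the reactant and as a doubly bonded carbon in the product.

B: Settle the conventions before any number.

A: Energies are given in electronic energy at B3LYP-D3(BJ)/def2-SVP in the gas phase, unless something else is named, and a barrier is counted from the minimum at the reactant end of the path. By bond order is meant the Wiberg bond order in the IAO basis. Along the path the bonds change in one stage.

B: I will watch O3-C2, the bond drawn as breaking. Where does the transition state lie?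

A: The transition state comes at 52% of the stretch of the path in which the bonds change. O3-C2 is the bond to read there. 52% into the stretch of the path in which the bonds change, the electronic energy at B3LYP-D3(BJ)/def2-SVP in the gas phase stands at 23.7 kcal/mol above the minimum at the reactant end of the path; O3-C2 is 1.98 Å long (bond order 0.52).

B: How high is the barrier?

A: The calculation gives a barrier in electronic energy above the minimum at the reactant end of the path at B3LYP-D3(BJ)/def2-SVP in the gas phase that comes to 23.7 kcal/mol. Beside it stands a barrier in electronic energy above the minimum at the reactant end of the path at ωB97M-V/def2-TZVP//B3LYP-D3(BJ)/def2-SVP in the gas phase that comes to 26.5 kcal/mol.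

B: How far has the bond change come at the transition state?

A: Judged by how far the bond change has come at the transition state, 46% (under 40% early, over 60% late), the transition state is central; the per cent of the stretch says where it lies on the way, which is another measure.

B: At which point of the stretch is O3-C2 half changed?

A: O3-C2 is half changed at 55% of the stretch of the path in which the bonds change.

B: What does O3-C2 look like at the next point?

A: 93% into the stretch of the path in which the bonds change, the electronic energy at B3LYP-D3(BJ)/def2-SVP in the gas phase stands at 12.3 kcal/mol above the minimum at the reactant end of the path; O3-C2 is 2.26 Å long (bond order 0.15). At 93% of that stretch the path is not yet at its end: the energy there lies 38.7 kcal/mol above the minimum at the product end of the path. The step has a reaction energy of -26.4 kcal/mol in electronic energy between the minima at the two ends of the path at B3LYP-D3(BJ)/def2-SVP in the gas phase.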